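What could the forecaster see? It saw the structures and the bonds that change, and no number of the calculation. The step as drawn is `C1CC[N:7]2C[C@@](OC[C@@H]2C1)(c1ccc(cc1)-c1c(F)cccc1)O.C(=C)[CH2:1][Br:5]>>C=C[CH2:1][N@+:7]12CCCC[C@H]1CO[C@@](O)(c1ccc(-c3ccccc3F)cc1)C2.[Br-:5]`. The step is an SN2 attack on an alkyl halide by a tertiary amine. In the substrate N7 is a ring nitrogen bonded to three carbons, and in the allyl bromide Br5 is bonded to C1, next to the vinyl group. N7-C1 forms and C1-Br5 breaks. On the product side N7 bears a formal positive charge and bromide stands as an anion.

What has to be known first is the height of the barrier. The forecaster reasoned that two neutral partners separate charge here, and it expected this to cost energy. It expected the vinyl group and a good leaving group to ease the displacement. It also expected the ring fusion around N7 and the nearby aryl and hydroxyl groups to work against the attack. The forecaster judged these factors against one another and named one figure for the barrier. What about the two changing bonds? The forecaster pictured a transition state with much of the charge moved onto bromine. It expected C1-Br5 to be stretched beyond its normal length there. It expected N7-C1 to be longer there than in the product.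

So how high is the barrier? The origin of energies and coordinates is a neural network potential, OrbMol v2. The scale is gas-phase electronic energy, from the complex of the two partners, where nothing else is named. The calculation finds a 28.3 kcal/mol barrier; the blind guess of 16.0 kcal/mol for the barrier came out 12.3 kcal/mol too low. One starting conformer lies behind the barrier.

What does the saddle point itself look like? GFN2-xTB supplied charges and Wiberg bond orders. Which angle do the three reacting atoms make? The computed structure shows an angle N7-C1-Br5 of 165° at the saddle point. How firmly is C1 bound to each neighbour in that structure? The computed values are N7-C1 with a bond order of 0.38 in the transition structure and C1-Br5 with a bond order of 0.41.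

That leaves the distances, and the bromine comes up for checking next. The optimised structures show C1-Br5 measuring 1.96 Å at the start of the path and C1-Br5 measuring 2.62 Å at the transition state. The forecast of 2.50 Å for C1-Br5 lay 0.12 Å too short.

How close do N7 and C1 come? In the calculation the nitrogen side has N7-C1 at 1.53 Å at the end of the path and N7-C1 measuring 1.96 Å in the transition state. The guess of 2.10 Å for N7-C1 ended up 0.14 Å too long. The potential imitates ωB97M-V with def2-TZVPD.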